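`C=[C:6](N)[CH:2](C)[C:3](=O)[O:1]C`

Let us take this case slowly, and let us begin with the ring. Four atoms carry the whole event: C6, C2, C3 and O1. In the reactant `C=[C:6](N)[CH:2](C)[C:3](=O)[O:1]C` you can walk from C6 to C2, from C2 to C3 and from C3 to O1, and there the chain stops. Nothing joins O1 to C6 as drawn. At the transition state these four reacting atoms form a ring of four.

What sits on these atoms? C6 is a vinylic carbon that bears the amino group and a terminal methylene. C2 bears a methyl group and a hydrogen. C3 is the carbonyl carbon of the ester, and O1 is the ester oxygen that holds the methyl group.

Now read the products. One is `C[CH:2]=[C:3]=O`, the other `C=[C:6](N)[O:1]C`. The methoxy oxygen has changed its partner. Which bonds does that take? C6-O1 forms. C2-C6 breaks. C3-O1 breaks. And C2-C3, a single bond in the reactant, rises to a double bond. The whole reaction is `C=[C:6](N)[CH:2](C)[C:3](=O)[O:1]C>>C[CH:2]=[C:3]=O.C=[C:6](N)[O:1]C`.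

That leaves you with three questions. Where along the path does the transition state lie? Do the bonds change as one, or in a sequence? And how high is the climb?

Two conventions, and then we walk. On the bonds, bond orders are Wiberg bond orders in the IAO basis. On the energies, energies are given in electronic energy at B3LYP-D3(BJ)/def2-SVP in the gas phase, unless something else is named, and a barrier is counted from the minimum at the reactant end of the path.

Start at the reactant end of the stretch and look at the four ring atoms. How distant is O1 from C6 there, and what state are the two bonds in that have to go? In the calculation, 1% into the stretch of the path in which the bonds change, the electronic energy at B3LYP-D3(BJ)/def2-SVP in the gas phase stands at 37.6 kcal/mol above the minimum at the reactant end of the path; C6-O1 is 2.46 Å long (bond order 0.01), C2-C6 is 1.82 Å long (0.85), C3-O1 is 1.36 Å long (1.03).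

Keep your eye on the same three contacts as you move on, and ask where the top is. The computed path says that the transition state lies at 47% of the stretch of the path in which the bonds change. How high is that top? The saddle point stands for a barrier of 91.2 kcal/mol in electronic energy above the minimum at the reactant end of the path at B3LYP-D3(BJ)/def2-SVP in the gas phase. A second level, applied to the same geometries, returns a barrier of 96.8 kcal/mol in electronic energy above the minimum at the reactant end of the path at ωB97M-V/def2-TZVP//B3LYP-D3(BJ)/def2-SVP in the gas phase.

Now go past the top. What is there to look at? Check whether the oxygen has arrived at its new carbon, whether anything still links C2 to C6, and what remains between C3 and O1. Here 74% into the stretch of the path in which the bonds change, the electronic energy at B3LYP-D3(BJ)/def2-SVP in the gas phase stands at 70.5 kcal/mol above the minimum at the reactant end of the path; C6-O1 is 1.48 Å long (bond order 0.85), C2-C6 is 2.72 Å long (0.01), C3-O1 is 1.84 Å long (0.32).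

You have seen two places on the path, and each one speaks for itself. The question of sequence still stands, and it is settled by following each bond along the whole path. Take the carbon-carbon bond against the new carbon-oxygen bond. What does the calculation find? Along the path C6-O1 lags behind C2-C6. And the carbon-carbon bond against the old ester bond? Along the path C3-O1 lags behind C2-C6.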